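`FC(F)(F)[N+:5]([CH-:8][CH:7]=[CH2:2])=[CH2:6]`

Start with the trifluoromethyl group: it sits on N5, the nitrogen that carries the formal plus charge. N5 is double-bonded to a methylene end, C6, and single-bonded to C8, the carbon that carries the formal minus charge. C8 in turn bears a vinyl group, with C7 double-bonded to the terminal C2. The step as drawn is `FC(F)(F)[N+:5]([CH-:8][CH:7]=[CH2:2])=[CH2:6]>>FC(F)(F)[N:5]1[CH:8]=[CH:7][CH2:2][CH2:6]1`.

The step drawn here, read from left to right, is a 1,5-electrocyclisation of a C-vinyl azomethine ylide.

Reading across the arrow, C6-C2 is the new bond, joining the two carbon ends of the chain. N5-C6 drops to a single bond. C7-C2 drops to a single bond. C8-C7 rises to a double bond. Both formal charges are gone on the right-hand side. The product as drawn has a five-membered ring of the nitrogen and four carbons, and the trifluoromethyl group stays on the nitrogen.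

Before planning anything around this step, I want a number for the climb, and I want to know how much that number depends on the method behind it. The saddle point and the minima on both sides were optimised at B3LYP-D3(BJ)/def2-SVP in the gas phase, and every other level is a single point on those geometries. How high is the barrier at the geometry's own level? What do the other levels give on the same structures? How far does each one stand from the geometry's own number?

Barriers are counted from the reactant at its lowest located minimum; unless something else is named they are given in electronic energy, in the gas phase, at B3LYP-D3(BJ)/def2-SVP. The step has a barrier in electronic energy above the reactant at its lowest located minimum at B3LYP-D3(BJ)/def2-SVP in the gas phase that comes to 6.3 kcal/mol. The single points start with a barrier in electronic energy above the reactant at its lowest located minimum at B3LYP/6-31G(d)//B3LYP-D3(BJ)/def2-SVP in the gas phase that comes to 5.9 kcal/mol. Next in line stands a barrier in electronic energy above the reactant at its lowest located minimum at PBE0-D3(BJ)/def2-TZVP//B3LYP-D3(BJ)/def2-SVP in the gas phase that comes to 5.7 kcal/mol. The calculation then has a barrier in electronic energy above the reactant at its lowest located minimum at ωB97X-D/def2-SVP//B3LYP-D3(BJ)/def2-SVP in the gas phase that comes to 5.4 kcal/mol, and the series closes with a barrier in electronic energy above the reactant at its lowest located minimum at M06-2X/6-311+G(d,p)//B3LYP-D3(BJ)/def2-SVP in the gas phase that comes to 5.6 kcal/mol.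

Now the two ends of the step. The starting figure is a reaction energy in electronic energy between the separate, relaxed molecules of the two sides at B3LYP-D3(BJ)/def2-SVP in the gas phase that comes to -49.8 kcal/mol. The single points bring a reaction energy in electronic energy between the separate, relaxed molecules of the two sides at B3LYP/6-31G(d)//B3LYP-D3(BJ)/def2-SVP in the gas phase that comes to -52.2 kcal/mol and a reaction energy in electronic energy between the separate, relaxed molecules of the two sides at PBE0-D3(BJ)/def2-TZVP//B3LYP-D3(BJ)/def2-SVP in the gas phase that comes to -54.5 kcal/mol. Then stand a reaction energy in electronic energy between the separate, relaxed molecules of the two sides at ωB97X-D/def2-SVP//B3LYP-D3(BJ)/def2-SVP in the gas phase that comes to -58.8 kcal/mol and a reaction energy in electronic energy between the separate, relaxed molecules of the two sides at M06-2X/6-311+G(d,p)//B3LYP-D3(BJ)/def2-SVP in the gas phase that comes to -56.6 kcal/mol.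

Back to the barrier, taking the single points in the same order. For the opening one, going from B3LYP-D3(BJ)/def2-SVP to B3LYP/6-31G(d)//B3LYP-D3(BJ)/def2-SVP, in electronic energy in the gas phase, moves the barrier, counted from the reactant at its lowest located minimum, by 0.4 kcal/mol, which counts as about the same. For the next, going from B3LYP-D3(BJ)/def2-SVP to PBE0-D3(BJ)/def2-TZVP//B3LYP-D3(BJ)/def2-SVP, in electronic energy in the gas phase, moves the barrier, counted from the reactant at its lowest located minimum, by 0.6 kcal/mol, which counts as about the same. Third in line, going from B3LYP-D3(BJ)/def2-SVP to ωB97X-D/def2-SVP//B3LYP-D3(BJ)/def2-SVP, in electronic energy in the gas phase, moves the barrier, counted from the reactant at its lowest located minimum, by 0.9 kcal/mol, which counts as about the same. And for the closing one, going from B3LYP-D3(BJ)/def2-SVP to M06-2X/6-311+G(d,p)//B3LYP-D3(BJ)/def2-SVP, in electronic energy in the gas phase, moves the barrier, counted from the reactant at its lowest located minimum, by 0.7 kcal/mol, which counts as about the same.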